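The bonds to be made and broken in `COCc1ccc[c:2]([O:8][C:9](SC)=[S:1])c1>>COCc1ccc[c:2]([S:1][C:9](SC)=[O:8])c1` are C2-S1, which forms, and C2-O8, which breaks. As drawn, from left to right, this step is a 1,3 shift of an aryl group from oxygen to sulfur in O-aryl thiono compounds. The reactant `COCc1ccc[c:2]([O:8][C:9](=[S:1])SC)c1` is a benzene ring with two substituents in meta relation to each other: a methoxymethyl group and the oxygen O8, which stands on the ring carbon C2. C2 has two ring neighbours, each of which bears a hydrogen. O8 bridges C2 and C9 by two single bonds. C9 is a thiocarbonyl carbon: besides O8 it bears S1 by a double bond and a methylsulfanyl group by a single bond. S1 is terminal, with C9 as its one neighbour. O8 and S1, the two ends of the shift, are both attached to C9. The product is `COCc1ccc[c:2]([S:1][C:9](=[O:8])SC)c1`, an isomer of the reactant, and both are neutral. S1 now bridges C2 and C9, and O8 is a terminal carbonyl oxygen on C9: O8-C9 rises to a double bond and C9-S1 drops to a single bond. The geometries come from B3LYP-D3(BJ)/def2-SVP; the barriers, electronic energies in the gas phase, count from the reactant at its lowest located minimum. This step's barrier is 41.1 kcal/mol at B3LYP-D3(BJ)/def2-SVP and 42.1 kcal/mol at ωB97M-V/def2-TZVP: it moves by +1.0 kcal/mol. Eight of ten of the 253 steps of its class computed alike show a move between +1.0 kcal/mol and +2.2 kcal/mol, with a median of +1.6 kcal/mol: this step lies at the lower edge of that span. Take the barrier at B3LYP-D3(BJ)/def2-SVP of a next step computed alike and add the median of its class; the barrier at ωB97M-V/def2-TZVP should lie within 0.6 kcal/mol of that: in eight of ten cases or more a counted step stayed within the allowance. Taken as it is, this step's barrier at B3LYP-D3(BJ)/def2-SVP misses the one at ωB97M-V/def2-TZVP by 1.0 kcal/mol; with the median added the sum reads 42.7 kcal/mol and misses by 0.6 kcal/mol: within the allowance. This step belongs to the 253 steps counted.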